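The bromo member, then the chloro member: `O=[C:8]=[CH:7]Br.Fc1ccc([CH:4]=[O:6])cc1>>O=[C:8]1[C@@H:7](Br)[C@@H:4](c2ccc(F)cc2)[O:6]1` and `O=[C:8]=[CH:7]Cl.Fc1ccc([CH:4]=[O:6])cc1>>O=[C:8]1[C@@H:7](Cl)[C@@H:4](c2ccc(F)cc2)[O:6]1`.

The two reactions shown share their class: either one, taken from left to right as drawn, is a [2+2] cycloaddition of a ketene with a carbonyl compound to a beta-lactone.

Same in both members: the aldehyde on the left-hand side, where C4 is double-bonded to O6 and carries a benzene ring with a fluorine atom para to C4. Beside it stands a ketene, with C7 double-bonded to C8, C8 double-bonded to an oxygen atom of its own, and C7 bearing one hydrogen atom and the halogen. The right-hand side of each reaction is one molecule, a lactone with a four-membered ring. Its ring is made of C8, C7, C4 and O6. Two bonds form: the new bond C7-C4 joins the two left-hand molecules, and the new bond C8-O6 closes the ring. C7-C8 drops to a single bond, and C4-O6 drops to a single bond. The one group that is changed is the halogen: the bromo member has bromine, the chloro member has chlorine. On both sides of each reaction that group is bonded directly to C7, an atom whose bonds change; on the right-hand side C7 stands in the ring between C8 and C4.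

A difference of 1.0 kcal/mol or less is too close to call; above that, the lower reaction energy is the more negative or less positive one; the same structures, those optimised at B3LYP-D3(BJ)/def2-SVP, are used at both levels; for both members the reaction energy is taken between the separate, relaxed molecules of the two sides, right-hand side less left-hand side; the four reaction energies are electronic energies, computed for the gas phase.

Taken at B3LYP-D3(BJ)/def2-SVP, the reaction energy is -30.5 kcal/mol in the bromo member's case and -32.1 kcal/mol in the chloro member's, so that the chloro member lies 1.6 kcal/mol lower.

For the reaction energy at ωB97M-V/def2-TZVP the calculation returns -32.2 kcal/mol for the bromo member and -33.6 kcal/mol for the chloro member, so that the chloro member lies 1.4 kcal/mol lower.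

Subtracting the bromo member's reaction energy from the chloro member's gives the energy of a formal exchange: the chloro member's reaction forwards, the bromo member's backwards.

The bromo member's reaction energy shifts by -1.7 kcal/mol between B3LYP-D3(BJ)/def2-SVP and ωB97M-V/def2-TZVP; the chloro member's shifts by -1.5 kcal/mol; with its sign, the difference is -1.6 kcal/mol before and -1.4 kcal/mol after the change, 0.2 kcal/mol apart.

For 461 pairs from 357 reactions of the class, 0.4 kcal/mol is the median size of a difference's change, 0.8 kcal/mol that of a reaction energy's shift; in eight pairs out of ten the change is 0.9 kcal/mol or less; for the 393 pairs that can be ranked at B3LYP-D3(BJ)/def2-SVP, the ranking at ωB97M-V/def2-TZVP is the same in 382, reversed in none and too close to call in 11; that count includes this pair.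

Given a further pair from this class, take the difference at ωB97M-V/def2-TZVP to be its value at B3LYP-D3(BJ)/def2-SVP: within 0.9 kcal/mol of that value eight times out of ten; the ranking is kept in 382 of 393 ranked pairs; one reaction energy alone shifts by 0.8 kcal/mol in the median, at least double the 0.4 kcal/mol of a difference; agreement between the two settings is counted; the accuracy of either level is a separate matter.

The rule, applied to this pair, misses by 0.2 kcal/mol, within the 0.9 kcal/mol allowed; the ranking is the same both times: the chloro member lies lower at B3LYP-D3(BJ)/def2-SVP and at ωB97M-V/def2-TZVP.

How often such an estimate holds was counted on some computed cases of the class; for further cases it may hold less often.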